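What changes in this step, bond by bond, and how high is its barrier?

Begin with what sits on the reacting atoms in the reaction as drawn: `FC(F)(F)c1ccc([N:2]=[N+:5]=[N-:6])cc1.COC[C:7]#[CH:1]>>COC[c:7]1[n:6][n:5][n:2](-c2ccc(C(F)(F)F)cc2)[cH:1]1`. As drawn, from left to right, this step is a 1,3-dipolar cycloaddition of an azide to an alkyne.

The azide has three nitrogens in a row. N2 is the one bonded to the benzene ring, N5 is the central nitrogen with a formal positive charge, and N6 is the terminal nitrogen with a formal negative charge. On the benzene ring, the trifluoromethyl group stands para to the azide.

The alkyne is a small molecule with a terminal triple bond. C1 is the end carbon and carries one hydrogen. C7 is the inner carbon and carries a methylene group, whose oxygen bears a methyl group. That chain is a methoxymethyl arm on C7.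

Two bonds form between the molecules. N2-C1 joins the nitrogen that bears the aryl group to the end carbon of the alkyne, and N6-C7 joins the terminal nitrogen to the carbon with the methoxymethyl arm. Three drawn bonds change character as well: N2-N5 and N5-N6 are double bonds in the azide, C1-C7 is a triple bond in the alkyne, and each ends up as an aromatic bond of the new ring.

The product holds a new five-membered ring of three nitrogens and two carbons. In that ring N2 bears the aryl group, C1 its hydrogen and C7 the methoxymethyl arm, and the product is drawn with no formal charges.

Geometries from B3LYP-D3(BJ)/def2-SVP; on them electronic energies in the gas phase, barriers from the separated molecules. The barrier of this step: 12.6 kcal/mol at B3LYP-D3(BJ)/def2-SVP; 16.0 kcal/mol at B3LYP-D3(BJ)/def2-TZVP; the move, +3.4 kcal/mol. Eight of ten of the 131 steps of its class computed alike show a move between +3.0 kcal/mol and +4.9 kcal/mol, with a median of +3.6 kcal/mol: this step lies inside that span. Add the class's median to a barrier at B3LYP-D3(BJ)/def2-SVP: in eight of ten or more of these steps the sum lay within 1.3 kcal/mol of the barrier at B3LYP-D3(BJ)/def2-TZVP; on a next step of the class allow for as much. This step's own sum, 16.2 kcal/mol, misses its barrier at B3LYP-D3(BJ)/def2-TZVP by 0.2 kcal/mol: within the allowance; without the median added the miss is 3.4 kcal/mol; this step is one of the 131 steps counted.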